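Problem. Butanal fragments into ethene and acetaldehyde: `O=[CH:8][CH2:6][CH2:5][CH3:3]>>[CH2:6]=[CH2:5].O=[CH:8][CH3:3]`. How high is the barrier, and where between the two sides does the saddle point lie? The convention for the answer comes next. Bond orders (Wiberg, IAO basis) and IAO charges are ours, at B3LYP-D3(BJ)/def2-SVP on the geometries of the RGD1 data set. The saddle point and the energies are that set's own: electronic energies at B3LYP-D3/TZVP in the gas phase, each side as the set optimised it, each molecule on its own. The set assigned the saddle point to this reaction with a trained classifier, and it reports no path followed from it at a DFT level.

Solution. The drawn structures fix the bookkeeping. In the reactant the methyl carbon C3 is bonded to C5, and the aldehyde carbon C8 is bonded to C6. In the products C3 sits on C8, and C5 and C6 make up ethene. So C3-C8 forms, C6-C8 breaks, C5-C3 breaks, and C6-C5 rises to a double bond. The reacting atoms form a ring of four atoms at the transition state, all of them carbon.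

The forecaster reasoned that no hydrogen and no lone pair is at hand to relay electrons. It reasoned that the overlap in so small a ring would be poor and that the carbonyl group would help only a little, so a very high barrier was expected. Both breaking bonds should be strongly stretched in its view, since the methyl group would have to be almost detached from C5 and C6-C8 largely broken. The forecaster thought C5-C3 would be the longer of the two.

The first question is the height of the climb, for which the calculation gives a 91.8 kcal/mol barrier above the reactant. Against this figure, the blind forecast of 85.0 kcal/mol for the barrier lies 6.8 kcal/mol under the calculated value. The products lie at a reaction energy of 23.5 kcal/mol, which leaves a 68.3 kcal/mol reverse barrier above the separate products.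

The second question is the geometry of the ring. The optimised saddle point has lengths of 1.92 Å for C3-C8 and 1.71 Å for C6-C8 and 2.28 Å for C5-C3 at the transition state. For the bond at the carbonyl carbon, the forecast of 2.12 Å for C6-C8 is 0.41 Å longer than the calculated value. The forecast of 2.20 Å for C5-C3 is 0.08 Å shorter than the calculated value and counts as a hit.

The third question is how far each bond has changed. In shares of bond order, C5-C3 has made 72% of its change in bond order, C3-C8 has made 53% of its change in bond order, and C6-C8 has made 34% of its change in bond order. The three forming and breaking bonds have made 53% of their change in bond order on average, and the saddle point is central.

Answer: a barrier of 91.8 kcal/mol above the reactant at B3LYP-D3/TZVP; a central transition state.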